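Which bonds have to be made and broken, between which labelled atoms, in the step `c1ccc([C:3]([CH:10]=[C:8]=[O:1])=[O:4])cc1.[CH2:7]=[O:5]>>c1ccc([C:3]2=[CH:10][C:8](=[O:1])[O:5][CH2:7][O:4]2)cc1`, and what reaction energy goes with it?

As drawn, from left to right, this step is a [4+2] cycloaddition of an alpha-oxoketene with a carbonyl compound to a 1,3-dioxin-4-one.

Two bonds have to be made, O4-C7 and C8-O5, and none has to be broken outright. O4-C3 drops to a single bond, C10-C8 drops to a single bond, and C7-O5 drops to a single bond, while C3-C10 rises to a double bond. Two molecules stand on the left. In the alpha-oxoketene `[O:1]=[C:8]=[CH:10][C:3](=[O:4])c1ccccc1`, the ketone group of C3 and O4 is linked through C10 to the ketene unit of C8 and O1. The partner `[CH2:7]=[O:5]` is formaldehyde, with C7 as its carbon and O5 as its oxygen. At the reacting atoms, a phenyl ring stands on C3, C10 carries one hydrogen, and C7 carries two hydrogens. One molecule stands on the right: `[O:1]=[C:8]1[CH:10]=[C:3](c2ccccc2)[O:4][CH2:7][O:5]1`, in which O4, C3, C10, C8, O5 and C7 make up a six-membered ring, with O1 outside that ring.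

Geometries, harmonic frequencies and energies are all computed at B3LYP-D3(BJ)/def2-SVP in the gas phase; the two reaction energies told here are taken between the separate, relaxed molecules of the two sides, as the product side's energy less the reactant side's; the class is one in which two molecules become one; 298.15 K, every species an ideal gas at 1 atm.

This step's reaction energy is -36.9 kcal/mol in electronic energy and -17.5 kcal/mol in free energy: a correction of +19.4 kcal/mol.

By itself the entropy term is +14.7 kcal/mol: of two molecules' translation and rotation only one molecule's is left in the product; the rest of the correction, +4.7 kcal/mol, is zero-point energy and thermal enthalpy.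

Taking every class together, over 22,021 computed steps in which two molecules become one, none larger than 28 non-hydrogen atoms, the middle one of the corrections is +18.1 kcal/mol; four in five stay between +16.1 kcal/mol and +19.7 kcal/mol; for a similar step of a class not counted here: add 18.1 kcal/mol to its electronic reaction energy; margin 2.0 kcal/mol. The margin is too narrow for some kinds of joining, though, whose correction is only about 15 kcal/mol.

Narrowed to this class (473 counted steps) the median correction is +19.7 kcal/mol and four in five fall between +18.8 kcal/mol and +20.5 kcal/mol; this step's own correction lies inside that range.

With the class known, add 19.7 kcal/mol to a further step's electronic reaction energy to get the one in free energy, with a margin of 0.9 kcal/mol, as far as that range reaches from the median; the two margins come from how far the corrections scatter; the error of the level itself is in neither.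

On this step, by the count of molecules alone, -36.9 kcal/mol plus 18.1 kcal/mol gives -18.8 kcal/mol, 1.3 kcal/mol from the computed -17.5 kcal/mol: inside the count's margin of 2.0 kcal/mol.

With the class's median instead, -36.9 kcal/mol plus 19.7 kcal/mol makes -17.2 kcal/mol, 0.3 kcal/mol away from the computed -17.5 kcal/mol, inside the class's margin of 0.9 kcal/mol; here the class's rule comes nearer.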